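Step notes, starting from the drawing: `FC(F)(F)[C:7]#[N+:4][O-:6].C/[CH:8]=[CH:1]\c1ccncc1>>C[C@@H:8]1[C:7](C(F)(F)F)=[N:4][O:6][C@@H:1]1c1ccncc1`. C7 carries the trifluoromethyl group and is triple-bonded to N4, and N4 bears O6. On the other molecule, C1 carries the pyridine ring, C8 carries the methyl group, and a double bond joins the two. Partner A is `[O-:6][N+:4]#[C:7]C(F)(F)F`, which bears N4, O6 and C7, and partner B is `C/[CH:8]=[CH:1]\c1ccncc1`, which bears C1 and C8. The step drawn here, read from left to right, is a 1,3-dipolar cycloaddition of a nitrile oxide to an alkene.

Reading the two sides against each other: C7-C8 forms, O6-C1 forms, and C8-C1 drops to a single bond. C7-N4 is drawn triple on the left and double on the right. The new ring has five members: C7, C8, C1, O6 and N4.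

Open questions for myself. Does an intermediate sit between the two bond formations? Which new bond moves first? How long are the new bonds at the saddle point, and where does that point lie between the two ends? What does it cost to bend each partner into shape?

Along the path the bonds change in one stage, and along the path C7-C8 changes before O6-C1. The optimised saddle point has a single imaginary frequency of 382i cm-1, with 2.18 Å for C7-C8 and 2.54 Å for O6-C1 at the transition state. For comparison, the finished ring has C7-C8 at 1.51 Å at the product end of the path and O6-C1 at 1.45 Å.

How far has each new bond come? Bond orders are Wiberg bond orders in the IAO basis and charges are IAO charges, at B3LYP-D3(BJ)/def2-SVP. C7-C8 has covered 31% of the way to its product bond order at the transition state, and O6-C1 has covered 18% of the way to its product bond order. The two forming bonds have made 24% of their change in bond order on average, and the transition state is early. Elsewhere in the ring, the saddle point has C7-N4 with a bond order of 2.06 at the transition state, C8-C1 with a bond order of 1.57 and O6-N4 with a bond order of 1.48.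

Now the energies. Unless the sentence names something else, read every energy as electronic energy at ωB97M-V/def2-TZVP on geometries from B3LYP-D3(BJ)/def2-SVP in the gas phase and every barrier as measured from the separated molecules. How high is the climb? The calculation gives a 12.7 kcal/mol barrier at ωB97M-V/def2-TZVP//B3LYP-D3(BJ)/def2-SVP in the gas phase, in electronic energy, above the separated molecules.

And the bending cost of each partner? The electronic distortion energy of partner B at B3LYP-D3(BJ)/def2-SVP in the gas phase, 4.9 kcal/mol, is smaller than that of partner A, 16.1 kcal/mol. Set against that bending cost is an electronic interaction energy of -14.4 kcal/mol between the two distorted partners at the transition state at B3LYP-D3(BJ)/def2-SVP in the gas phase.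

Where does the step end? The ring closes with a reaction energy of -55.6 kcal/mol at ωB97M-V/def2-TZVP//B3LYP-D3(BJ)/def2-SVP in the gas phase, in electronic energy, between the separate, relaxed molecules of the two sides.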